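Start with what you can read off the drawing: `O=c1o[cH:6][cH:1][cH:8][cH:2]1.CC(C)(C)[C:7]#[CH:9]>>CC(C)(C)[C:7]1=[CH:9][C@H:2]2C(=O)O[C@@H:6]1[CH:1]=[CH:8]2`. In `O=c1[cH:2][cH:8][cH:1][cH:6]o1` you have a ring of six atoms, with the ring oxygen and the carbonyl carbon side by side. C6 sits next to the ring oxygen, and C2 sits next to the carbonyl carbon. Between them runs the chain C6, C1, C8, C2, and its two ends are the atoms that react. Now the other partner, `[CH:9]#[C:7]C(C)(C)C`. C7 carries the tert-butyl group, and C9 carries a hydrogen.

The step drawn here, read from left to right, is a Diels-Alder reaction of a 2-pyrone with an alkyne.

Which bonds do you have to make? Two bonds form, C2-C9 and C6-C7. Read the right-hand side as well, `CC(C)(C)[C:7]1=[CH:9][C@@H:2]2[CH:8]=[CH:1][C@H:6]1OC2=O`. C7 and C9 are joined by a double bond, C1 and C8 are joined by a double bond, and the carbonyl carbon and the ring oxygen now make a bridge between C2 and C6.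

What would you expect from these structures before any calculation? The forecaster reasoned that the tert-butyl group on C7 would hold back the C6-C7 contact. It expected C2-C9 to change before C6-C7. The forecaster pictured a single transition state for both bonds, with no intermediate and no second stage. It judged that the transition state would be central, since both bonds should still be largely unformed there. The forecaster thought the unactivated alkyne would be a poor partner for this ring, and it guessed a value for the barrier on that ground.

Now walk along the path, with two conventions to begin with: the level is B3LYP-D3(BJ)/def2-SVP in the gas phase and the energies are given in electronic energy, unless something else is named; a barrier is counted from the complex of the two partners. By bond order is meant the Wiberg bond order in the IAO basis, by charge the IAO charge.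

Where does the transition state lie? The transition state comes at 41% of the stretch of the path in which the bonds change. Look at C2-C9 and C6-C7 at that point: 41% into the stretch of the path in which the bonds change, the electronic energy at B3LYP-D3(BJ)/def2-SVP in the gas phase stands at 27.6 kcal/mol above the complex of the two partners; C2-C9 is 2.24 Å long (bond order 0.33), C6-C7 is 2.25 Å long (0.32).

Do these two bonds change together or one after the other? The blind forecast that C2-C9 would change before C6-C7 along the path does not hold: along the path C6-C7 and C2-C9 change together.

And how far have they got at the saddle point? The blind forecast that the transition state would be central does not hold: the two forming bonds have made 33% of their change in bond order at the transition state, on average: by that measure (under 40% early, over 60% late) it is early; where it lies on the way, in per cent of the stretch, is another measure.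

What shape does the path have as a whole? The blind forecast that the path would run in one stage holds: the path runs in one stage.

How high is the climb? The calculation gives a barrier of 29.4 kcal/mol in electronic energy above the complex of the two partners at ωB97M-V/def2-TZVP//B3LYP-D3(BJ)/def2-SVP in the gas phase. Beside it stands a barrier of 27.6 kcal/mol in electronic energy above the complex of the two partners at B3LYP-D3(BJ)/def2-SVP in the gas phase. The blind forecast of 27.0 kcal/mol for the barrier in electronic energy above the complex of the two partners at B3LYP-D3(BJ)/def2-SVP in the gas phase came out 0.6 kcal/mol too low, which counts as a hit.

Then go on down the path and look at C2-C9 and C6-C7 once more: 96% into the stretch of the path in which the bonds change, the electronic energy at B3LYP-D3(BJ)/def2-SVP in the gas phase stands at 15.9 kcal/mol below the complex of the two partners; C2-C9 is 1.68 Å long (bond order 0.91), C6-C7 is 1.65 Å long (0.91).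

At 96% of that stretch the path is not yet at its end: the energy there lies 13.3 kcal/mol above the minimum at the product end of the path. The step shows a reaction energy in electronic energy between the minima at the two ends of the path at B3LYP-D3(BJ)/def2-SVP in the gas phase that comes to -29.2 kcal/mol.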